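Look at the step on the board: `CC[N-:3]/[N+:4](C)=[N:6]/C.O=[N+]([O-])[CH:2]=[CH2:9]>>CC[N:3]1[N:4](C)[N:6](C)[C@H:2]([N+](=O)[O-])[CH2:9]1`. The forecaster thought straight away of a nucleophilic dipole meeting a strongly polarized alkene. The step drawn here, read from left to right, is a 1,3-dipolar cycloaddition of an azimine to an alkene. Partner A is `CC[N-:3]/[N+:4](C)=[N:6]/C`, which bears N3, N4 and N6, and partner B is `[CH2:9]=[CH:2][N+](=O)[O-]`, which bears C2 and C9.

What can you read straight off the drawing? N3 carries the ethyl group and a formal negative charge, N4 carries a methyl group and a formal positive charge, and N6 carries a methyl group. N4 stands in the middle of the three nitrogens. On the other side, C2 bears the nitro group and C9 is the methylene end. Two bonds form, N6-C2 and N3-C9, and they close a five-membered ring. C2-C9 drops to a single bond, and so does N6-N4. The ethyl group and both methyl groups stay where they are.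

Now take the forecaster's seat, with nothing but those drawings in front of you. Which end of the dipole should attack which carbon? The forecaster reasoned that the anionic N3 would push electron density into the alkene at C9. The forecaster argued that this transfer would govern the reaction. It expected a clearly asynchronous transition state, with N3-C9 the shorter of the two forming bonds and N6-C2 the longer. What should keep N6-C2 behind? The forecaster judged N6 to be the less nucleophilic terminus. It reasoned that the nitro group would let C2 tolerate a partial negative charge, so the second bond would have no need to form quickly.

How high should the climb be? An anionic dipole end facing a nitro-activated alkene should make a strong donor-acceptor match, and that match should give a low barrier. The forecaster concluded that a low barrier and long forming bonds pointed to an early transition state. It pictured a ring hardly developed, with the alkene largely keeping its double bond and the dipole only beginning to bend. Keep that picture in your head while we turn to the numbers.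

Now open the calculation. It follows the exo path, and the reacting atoms form a ring of five at the saddle point. Start at the ethyl-bearing end of the dipole, where the optimised structure has an N3-C9 distance of 2.00 Å at the transition state. The forecast of 2.05 Å for N3-C9 proved 0.05 Å too long, which counts as a hit. Move to the other end of the dipole, and the saddle point shows an N6-C2 distance of 2.22 Å. The forecast of 2.45 Å for N6-C2 proved 0.23 Å too long. What do the same two bonds measure in the finished ring? There you find an N3-C9 distance of 1.47 Å at the product end of the path and an N6-C2 distance of 1.43 Å.

Next comes the bonding itself, and you need the scale for it: charges are IAO charges and bond orders are Wiberg bond orders in the IAO basis, at B3LYP-D3(BJ)/def2-SVP. The two new bonds show a bond order of 0.49 for N3-C9 at the transition state and a bond order of 0.32 for N6-C2. Inside the partners you find a bond order of 1.42 for C2-C9, a bond order of 1.35 for N6-N4 and a bond order of 1.23 for N3-N4. How far along is that, as a share of the whole change? N3-C9 stands at 48% of its change in bond order, and N6-C2 stands at 29% of its change in bond order. The two forming bonds have made 39% of their change in bond order on average. What kind of saddle point is this? The blind forecast that the transition state would be early holds: the saddle point is early.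

That leaves the energy, and here is the convention: energies are given in electronic energy at M06-2X/def2-TZVP//B3LYP-D3(BJ)/def2-SVP in the gas phase and a barrier is counted from the separated molecules, unless something else is named. The whole step comes with a reaction energy of -38.4 kcal/mol between the separate, relaxed molecules of the two sides, in electronic energy at M06-2X/def2-TZVP//B3LYP-D3(BJ)/def2-SVP in the gas phase. What does it cost to reach the saddle point? You can split the climb into the price of deforming each partner and the interaction between them. The 20.1 kcal/mol of electronic energy to distort partner A, the 10.2 kcal/mol of electronic energy to distort partner B and the electronic interaction energy of -26.7 kcal/mol between them add up to the barrier of 3.6 kcal/mol in electronic energy above the separated molecules at B3LYP-D3(BJ)/def2-SVP in the gas phase. For the climb itself, the calculation gives a 9.0 kcal/mol barrier above the separated molecules, in electronic energy at M06-2X/def2-TZVP//B3LYP-D3(BJ)/def2-SVP in the gas phase. The blind forecast of 10.0 kcal/mol for the barrier in electronic energy above the separated molecules at M06-2X/def2-TZVP//B3LYP-D3(BJ)/def2-SVP in the gas phase proved 1.0 kcal/mol too high, which counts as a hit.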